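In `[H]/N=C(\C[CH2:1]C)[C:5](=O)[OH:3]>>[H]/N=C1\C[CH:1](C)[C:5]1=O.[OH2:3]`, C5 is the carbon of a carboxyl group: it bears a carbonyl oxygen and the hydroxyl oxygen O3, and it is joined to the imine carbon. That imine carbon also bears a propyl chain. C1 is the middle carbon of this chain: it bears H1, a further hydrogen and the terminal methyl group, and a methylene group links it to the imine carbon.

Which kinds of bond change? The steps of one class all share one pattern of changing bonds between the same elements; in this step a carbon-carbon bond forms, a hydrogen-oxygen bond forms, a carbon-hydrogen bond breaks and a carbon-oxygen bond breaks; the members are steps that start from one molecule, taken from two public data sets and computed anew. The sorting looks at the changing bonds and at which of them share an atom, at nothing beyond in the molecule; the members hold up to 10 non-hydrogen atoms.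

Which atoms do these changes join and part? C5-O3 breaks at the carboxyl group, and C1-H1 breaks on the chain. O3 and H1 meet in the new O3-H1 bond, and C1 and C5 meet in the new C1-C5 bond.

What is new in the products? C1-C5 closes a ring of four carbon atoms in `[H]/N=C1\C[CH:1](C)[C:5]1=O`. In that ring C5 bears only its carbonyl oxygen beside its two ring bonds, and C1 bears the methyl group and one hydrogen. O3 now bears two hydrogens, in the water molecule `O`.

What shape do the reacting atoms take at the saddle point? C1, H1, O3 and C5 form a ring of four atoms there.

The two barriers are taken from the minimum at the reactant end of the path; one level serves throughout, B3LYP-D3(BJ)/def2-SVP in the gas phase, for geometries and harmonic frequencies too; in this class one molecule passes through the saddle point. A barrier with zero-point energy is the electronic barrier plus the change in the energy that vibrations retain at absolute zero. This step's barrier: 87.3 kcal/mol in electronic energy, 81.6 kcal/mol with zero-point energy; the correction is -5.7 kcal/mol. 34 steps of the class are counted: their median correction is -5.5 kcal/mol, and four of five run from -6.7 kcal/mol to -3.9 kcal/mol; this step's correction lies inside that range. On a further step of the class take 5.5 kcal/mol off the electronic barrier and keep a margin of 1.6 kcal/mol: that held in at least four of five counted steps. For this step the median correction gives 81.8 kcal/mol, the computed barrier 81.6 kcal/mol: a gap of 0.2 kcal/mol, inside the margin.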